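Question: for the fragmentation `N#[C:7][CH2:2][C:6](=O)[NH:5]O>>O=[C:6]=[CH2:2].N#[C:7][NH:5]O`, describe how the charges on the labelled atoms and the orders of the changing bonds develop along the computed path, and state the barrier.

Answer. The bonds that change are read off the drawing. The reactant `N#[C:7][CH2:2][C:6](=O)[NH:5]O` is a chain. A cyano group with carbon C7 is attached to the methylene carbon C2. C2 is attached to the carbonyl carbon C6. C6 carries the nitrogen N5, which bears one hydrogen and a hydroxyl group. On the right-hand side stand two molecules, `O=[C:6]=[CH2:2]` and `N#[C:7][NH:5]O`. In the second of them the cyano carbon is attached to nitrogen. The bond N5-C7 forms. The bond C2-C7 breaks, and the bond N5-C6 breaks. The bond C2-C6 rises to a double bond, which leaves the methylene carbon and the carbonyl group as the cumulated fragment. The four atoms C7, C2, C6 and N5 make up the ring of the transition state, and the cyano group changes its place from one corner of that ring to the opposite one.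

What do the ends of the path look like? The reactant end is the single chain molecule, while at the product end of the path the product molecules lie side by side in one complex.

Which charges do the four atoms carry at the three places?

The IAO charges on the labelled atoms, at B3LYP-D3(BJ)/def2-SVP, in e, each at the reactant end of the path, at the transition state and at the product end: C7 0.13, 0.12, 0.19; C2 -0.33, -0.38, -0.53; C6 0.44, 0.49, 0.43; N5 -0.17, -0.16, -0.16.

How does the charge stand at the saddle point? The calculation finds that no labelled atom's charge moves by as much as 0.10 e on the way to the transition state. Where on the path does the change fall? Here most of the shift in charge on the labelled atoms comes after the transition state. The methylene carbon C2 and the cyano carbon C7 are the two atoms that part, and the carbonyl carbon C6 and the nitrogen N5 are the other such pair.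

How far has each of the four bonds come at the saddle point?

In the order reactant end of the path, transition state, product end, the bonds that change have these Wiberg orders (IAO basis, at B3LYP-D3(BJ)/def2-SVP): N5-C7 0.00, 0.84, 1.18; C2-C7 1.06, 0.67, 0.00; N5-C6 1.18, 0.35, 0.01; C2-C6 0.92, 1.20, 1.76.

Do the three bonds that form or break go through their change in equal shares? By the computed measure, the synchronicity at the transition state is 0.81: it is counted only over the bonds that form or break (N5-C7, C2-C7 and N5-C6), not over those that only change their order, and 1 would mean that all of them have gone through the same share of their change in bond order. Which of the three stretches carries the motion over the saddle point? In the frequency analysis the transition state has a single imaginary frequency of 380i cm-1; of the stretching of the three forming and breaking bonds in that mode N5-C6 makes up the largest share, 70%. N5-C6 is the amide bond of the drawing, the link between the carbonyl carbon and the nitrogen that bears the hydroxyl group.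

How high is the climb from the chain molecule to the four-membered ring? The computed path has an 88.4 kcal/mol barrier in electronic energy above the minimum at the reactant end of the path at ωB97M-V/def2-TZVP//B3LYP-D3(BJ)/def2-SVP in the gas phase.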